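`CO[C-:6]([CH:4]=[CH2:3])[N+:2]#[C:5]C>>CO[C:6]1=[CH:4][CH2:3][C:5](C)=[N:2]1`

`COC(=O)c1ccc([C-:6]([CH:4]=[CH2:3])[N+:2]#[C:5]C)cc1>>COC(=O)c1ccc([C:6]2=[CH:4][CH2:3][C:5](C)=[N:2]2)cc1`

As drawn, from left to right, either reaction is a 1,5-electrocyclisation of a C-vinyl nitrile ylide.

Same in both: the reacting chain of five atoms, C3, C4, C6, N2 and C5, and a methyl group on C5. Each reactant is an open chain. C3 is the terminal methylene end, joined by a double bond to C4; C4 is bonded to C6, C6 to N2, and N2 by a triple bond to C5. Formal charges as drawn: minus on C6, plus on N2. One bond forms, C5-C3, between the two ends of the chain, and no bond breaks. C6-C4 rises to a double bond and C4-C3 drops to a single bond. N2 and C5 are joined by a triple bond in the reactant and by a double bond in the product.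

The one change is the group on C6. The methoxy member has an oxygen on C6 that carries a methyl group. The 4-(methoxycarbonyl)phenyl member has a benzene ring on C6, with a methyl ester group para to the ring carbon attached to C6. C6 is no end of the new bond: C4 stands between it and C3, and N2 stands between it and C5.

Each product is a neutral five-membered ring of C3, C4, C6, N2 and C5, with a methylene at C3, the methyl group on C5 and the varied group on C6.

Each structure is the one optimised in the gas phase, with the solvent model added by a single-point calculation; electronic energy and the level B3LYP-D3(BJ)/def2-SVP apply to every barrier here; which barrier is the lower is said only for gaps over 1.0 kcal/mol; for either member a barrier is the height above the reactant at its lowest located minimum.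

In the gas phase one finds a barrier of 10.1 kcal/mol for the methoxy member and of 11.6 kcal/mol for the 4-(methoxycarbonyl)phenyl member; the gap is 1.5 kcal/mol, and the lower barrier is the methoxy member's.

The barriers in a conductor-like polarizable continuum model of toluene are 10.0 kcal/mol for the methoxy member and 11.6 kcal/mol for the 4-(methoxycarbonyl)phenyl member; the gap is 1.6 kcal/mol, and the lower barrier is the methoxy member's.

With the change of medium the methoxy member's barrier moves by -0.1 kcal/mol and the 4-(methoxycarbonyl)phenyl member's by 0.0 kcal/mol; the 4-(methoxycarbonyl)phenyl member's barrier less the methoxy member's makes a gap of +1.5 kcal/mol before the change and of +1.6 kcal/mol after, a move of 0.1 kcal/mol.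

Over 117 counted pairs, made of 104 reactions of this class, the sizes of the moves have these medians: 0.2 kcal/mol for a barrier, 0.1 kcal/mol for a gap; for eight of ten gaps the move is 0.3 kcal/mol or less; of the 58 pairs whose gap is called in the gas phase, the order in the conductor-like model of toluene is the same in 54, the reverse in none and too close to call in 4; the count takes in this pair too.

Should a further pair of this class come up, the gap in the gas phase stands for the gap in the conductor-like model of toluene, give or take 0.3 kcal/mol in eight cases of ten; against a gap's 0.1 kcal/mol, a barrier's own median move is 0.2 kcal/mol: twice as much or more; these numbers are on the change of medium alone, not on how true the continuum model is.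

With 0.1 kcal/mol, the move of this pair's gap lies within the allowance of 0.3 kcal/mol; the order of the two holds, with the methoxy member the lower in the gas phase as in the conductor-like model of toluene.

How often such an estimate holds was counted on some computed cases of the class; for further cases it may hold less often.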